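`Br/[CH:5]=[CH:2]/[CH:6]=[CH2:1].CO/[CH:8]=[CH:9]/C#N`

The ring of six reacting atoms is made up of C1, C6, C2 and C5 of the open-chain diene `Br/[CH:5]=[CH:2]/[CH:6]=[CH2:1]` and C8 and C9 of the alkene `CO/[CH:8]=[CH:9]/C#N`. In the diene, C1 is an unsubstituted methylene end, double-bonded to C6; a single bond links C6 to the inner carbon C2, and C2 is double-bonded to C5, the end that carries a bromine atom. Across that C2-C5 double bond, the bromine atom and C6 stand trans, and C2, C5 and C6 each carry one hydrogen. In the alkene, C8 carries a methoxy group through its oxygen and C9 carries a cyano group, the two standing trans across the C8-C9 double bond. The new bond C1-C8 forms between the methylene end and the methoxy-bearing carbon, and the new bond C5-C9 forms between the bromine-bearing carbon and the cyano-bearing carbon. In the same step, C8-C9, C1-C6 and C2-C5 each drops to a single bond, and C6-C2 rises to a double bond. The product `CO[C@@H:8]1[CH2:1][CH:6]=[CH:2][C@@H:5](Br)[C@H:9]1C#N` has a new ring of six carbon atoms, in which C5, C8 and C9 are stereocentres bearing the bromine atom, the methoxy group and the cyano group respectively. This reaction's class has a card (the numbers of one class's reactions, counted together), which rests on 39 reactions of our own computing; each is, as drawn, a Diels-Alder reaction; they all pair a 1-substituted open-chain diene with an (E)-1,2-disubstituted alkene; for each the path counted is the one that puts the dienophile's carbonyl, cyano or nitro group on its double bond endo (under the diene, towards its two inner carbons) and places the carbon that bears it 1,2 to the diene's substituted carbon on the new ring. Measured from the separated molecules, every barrier here is an electronic energy at ωB97M-V/def2-TZVP//B3LYP-D3(BJ)/def2-SVP in the gas phase. The card's barriers: median 18.4 kcal/mol; eight in ten from 15.1 kcal/mol to 24.7 kcal/mol. Estimating each member by the median of all the others gives a mean absolute error of 3.1 kcal/mol, and 51% of the members come out within two kcal/mol. Left out in its turn, this reaction is given 18.3 kcal/mol. For this reaction the calculation gives a barrier of 24.6 kcal/mol. Of the card's barriers eight in ten fill a range, and this one lies at its upper edge, within 0.1 kcal/mol of that end. At 6.3 kcal/mol too low, the estimate's miss is larger than the card's mean error of 3.1 kcal/mol. The card tells the two forming bonds by their length: in each of its reactions the shorter one and the longer one; at the saddle point, for the shorter forming bond (C1-C8 here) the card's middle eight tenths run from 1.99 Å to 2.17 Å, the card's estimate is 2.07 Å, the calculated length 2.20 Å; for the longer forming bond (C5-C9 here) the card's middle eight tenths run from 2.30 Å to 2.57 Å, the card's estimate is 2.46 Å, the calculated length 2.23 Å.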